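What can be read off the drawing before any number is asked for? The reactant is `C[C@H](O)C(C)(C)C=O`, with labels `C[C:5](C)([CH:6]=O)[C@H:7](C)O`. C7 carries a hydroxyl group, a methyl group and the hydrogen H7. Its neighbour C5 has no hydrogen: it bears two methyl groups and the aldehyde carbon C6. The products are the enol `C[C:5](C)=[C:7](C)O` and formaldehyde, `[CH2:6]=O`. Four changes are needed. C7-H7 breaks. C6-H7 forms. C5-C6 breaks. C5-C7 rises to a double bond. The reacting atoms C7, C5, C6 and H7 form a ring of four atoms at the transition state.

What would one say from the structures alone? The forecaster reasoned that a hydrogen shift across so small a ring should have poor orbital overlap and therefore a very high barrier. The forecaster thought that the oxygen on C7 could steady positive character left there when H7 departs like a hydride. It reasoned that the aldehyde carbon should be a natural place for that hydrogen to land. The forecaster concluded that the hydrogen transfer would come before the cleavage of the carbon-carbon bond to the aldehyde group. The forecaster inferred that so uneven a course should pass one saddle point yet show two distinguishable stages. It reasoned that the transition state should sit late, since it expected the reaction to cost energy and the heavy-atom cleavage to come after the saddle.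

Before any of this can be tested, two conventions have to be known. On energies: barriers are counted from the minimum at the reactant end of the path; unless something else is named they are given in electronic energy, in the gas phase, at B3LYP-D3(BJ)/def2-SVP. On the bonding measures: by bond order is meant the Wiberg bond order in the IAO basis, by charge the IAO charge.

Where does H7 stand while it is shared between its two carbons, and what is C5-C6 doing there? 26% into the stretch of the path in which the bonds change, the electronic energy at B3LYP-D3(BJ)/def2-SVP in the gas phase stands at 50.9 kcal/mol above the minimum at the reactant end of the path; C6-H7 is 1.42 Å long (bond order 0.36), C7-H7 is 1.47 Å long (0.49), C5-C6 is 1.60 Å long (0.86). Where on this scale is the saddle point itself? In the calculation, the transition state lies at 36% of the stretch of the path in which the bonds change. As to that position, the blind forecast that the transition state would be late does not hold: judged by how far the bond changes have come, the transition state is central.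

How do the two bonds to hydrogen relate to one another? The computed path settles it: along the path C7-H7 and C6-H7 change together. And the carbon-carbon bond? Along the path C5-C6 lags behind C6-H7. Now the sequence. The blind forecast that C7-H7 would change before C5-C6 along the path holds: along the path C7-H7 changes before C5-C6. One question on the course of the path remains, namely how many stages it has. The forecast that the path would run in two stages does not hold: the path has a single stage.

How high is the top? The path's own summit amounts to a 57.4 kcal/mol barrier in electronic energy above the minimum at the reactant end of the path at B3LYP-D3(BJ)/def2-SVP in the gas phase. A single-point energy on the same geometry yields a 62.4 kcal/mol barrier in electronic energy above the minimum at the reactant end of the path at ωB97M-V/def2-TZVP//B3LYP-D3(BJ)/def2-SVP in the gas phase. For the height, the blind forecast of 62.0 kcal/mol for the barrier in electronic energy above the minimum at the reactant end of the path at B3LYP-D3(BJ)/def2-SVP in the gas phase lies 4.6 kcal/mol over the calculated value.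

What is left to look at is the product end: how far formaldehyde has parted from C5, and what the energy is there. 99% into the stretch of the path in which the bonds change, the electronic energy at B3LYP-D3(BJ)/def2-SVP in the gas phase stands at 29.2 kcal/mol above the minimum at the reactant end of the path; C6-H7 is 1.12 Å long (bond order 0.91), C7-H7 is 2.46 Å long (0.00), C5-C6 is 2.29 Å long (0.17).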